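`Fc1cccc([C:4](=[O:1])[N-:8][N+:5]#[C:3]c2ccccc2)c1`

C3-O1 is the bond to be made, and no bond has to be broken outright, in the reaction `Fc1cccc([C:4](=[O:1])[N-:8][N+:5]#[C:3]c2ccccc2)c1>>Fc1cccc(-[c:4]2[o:1][c:3](-c3ccccc3)[n:5][n:8]2)c1`. As drawn, from left to right, this step is a ring closure of an N-acyl nitrile imine to a 1,3,4-oxadiazole.

In the reactant the reacting atoms form an open chain of five: O1, C4, N8, N5 and C3, in that sequence. At one end stands O1, the oxygen of a carbonyl group, doubly bonded to C4. C4 carries a phenyl ring with a fluorine meta to the point of attachment, and its other neighbour is N8. N8 bears the formal negative charge and has two neighbours, C4 and N5. N5 bears the formal positive charge and is triply bonded to C3. At the other end stands C3, which carries an unsubstituted phenyl ring. The two formal charges sit on adjacent nitrogens, the reactant as a whole is neutral, and neither atom of the new bond bears a formal charge as drawn.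

Besides the new bond, three drawn bonds change order. C3-O1 forms between the two ends of the chain. C4-O1 drops to a single bond. C3-N5 drops to a double bond. N8-C4 rises to a double bond. The nitrogen-nitrogen link joins N8 and N5 on both sides of the arrow, and neither phenyl ring takes part in these changes. The product is a neutral five-membered ring, the oxadiazole, in which O1 now links C3 and C4, both nitrogens are uncharged, C3 still bears its phenyl ring and C4 its fluorophenyl ring.

In this class one molecule passes through the saddle point; level, geometries and harmonic frequencies: B3LYP-D3(BJ)/def2-SVP, gas phase; both barriers count from the reactant at its lowest located minimum. Zero-point energy is what a molecule's vibrations keep at absolute zero; a barrier takes in its change from starting point to saddle point. 6.6 kcal/mol in electronic energy, 6.2 kcal/mol with zero-point energy: a correction of -0.4 kcal/mol. In the 97 reactions counted for this class the median correction is -0.4 kcal/mol, four in five from -0.5 kcal/mol to -0.3 kcal/mol. What to try on a further reaction of the class: take off 0.4 kcal/mol, allow a margin of 0.1 kcal/mol; at least four cases in five stayed inside that. 6.6 kcal/mol less 0.4 kcal/mol leaves 6.2 kcal/mol; computed: 6.2 kcal/mol; the gap, 0.0 kcal/mol, lies inside the margin.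

How often such an estimate holds was counted on some computed cases of the class; for further cases it may hold less often.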